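`[CH4:4].C[C@H](O)/[CH:6]=[NH+:3]\[CH-:1]C`

As drawn, a methyl group sits on C1 and a carbon bearing a hydroxyl group and a methyl group sits on C6, the two ends of the chain around N3 in the reaction `[CH4:4].C[C@H](O)/[CH:6]=[NH+:3]\[CH-:1]C>>CC(O)[CH2:6][NH:3][CH:1](C)[CH3:4]`. The class of this step gathers steps that start from two molecules, drawn from a public data set and recomputed at one level, in each of which, as here, a carbon-carbon bond forms, a carbon-hydrogen bond forms, a carbon-hydrogen bond breaks and a carbon-nitrogen double bond becomes a single bond. Membership goes by the changing bonds and by which of them share an atom, not by what else the molecules bear; the largest member has 10 non-hydrogen atoms. One partner is methane, in which C4 carries four hydrogens, H4 among them. The other is a chain in which C1, N3 and C6 lie in a row, neutral overall with two formal charges. C1 carries the formal negative charge, one hydrogen and its methyl group. N3 carries the formal positive charge and one hydrogen, and it is drawn with a double bond to C6. C6 carries one hydrogen and the hydroxyl-bearing carbon, a stereocentre as drawn. In this one step the C4-H4 bond breaks, the new C1-C4 bond forms and the new C6-H4 bond forms. The product is neutral: C1 now bears two methyl groups, one of them C4, C6 is a methylene carbon holding the former H4, and N3 is the nitrogen of a secondary amine with single bonds to C1 and C6. In this class two molecules meet at the saddle point; level, geometries and harmonic frequencies: B3LYP-D3(BJ)/def2-SVP, gas phase; both barriers count from the separated molecules. No vibration is ever at rest; what all of them keep at absolute zero is the zero-point energy, and its change enters the barrier. In electronic energy the barrier is 30.7 kcal/mol, with zero-point energy 30.5 kcal/mol: this step's correction comes to -0.2 kcal/mol. Over 64 counted steps of the class: a median correction of -0.9 kcal/mol, -1.6 kcal/mol to -0.2 kcal/mol for four in five; this step's correction lies at the upper end of that range. Taking 0.9 kcal/mol off the electronic barrier of each of these steps gave the one with zero-point energy to within 0.7 kcal/mol in at least four cases in five: the margin to keep. Tried on this step: 30.7 kcal/mol with 0.9 kcal/mol taken off comes to 29.8 kcal/mol; the calculation gives 30.5 kcal/mol: 0.7 kcal/mol off, inside the margin.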